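Which groups sit on the reacting atoms? The reaction as drawn is `C[Se@:7](=[O:6])[C@@:9]1(C2CC2)CCCC[CH2:8]1>>C[Se:7][OH:6].C1CC[CH:8]=[C:9](C2CC2)C1`.

The step drawn here, read from left to right, is a selenoxide syn elimination.

What does the reactant carry at those atoms? The reactant is built on a cyclohexane ring. One ring carbon, C9, has no hydrogen and bears a cyclopropyl group and the selenium atom Se7. Se7 carries a methyl group and a double bond to the oxygen atom O6. The ring neighbour C8 is a methylene carbon, and H8 is one of its two hydrogens.

Which bonds change? Two bonds break and one forms. H8 passes from C8 to O6: H8-C8 breaks and H8-O6 forms. C9-Se7 breaks, C8-C9 rises to a double bond, and Se7-O6 drops to a single bond.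

What comes out? One product is a small molecule in which Se7 bears the methyl group and a hydroxyl group made up of O6 and the former H8. The other is a cyclohexene with one hydrogen on C8.

As its zero a barrier has the reactant at its lowest located minimum; every structure stays as optimised in the gas phase; a solvent model changes the energy alone; every barrier here is an electronic energy at B3LYP-D3(BJ)/def2-SVP. From the gas phase to a conductor-like polarizable continuum model of toluene this step's barrier goes from 19.4 kcal/mol to 20.2 kcal/mol, and the shift is +0.8 kcal/mol. Looking at all 134 counted steps of this class, the median of the shifts is +1.1 kcal/mol, and +0.4 kcal/mol to +1.5 kcal/mol is the span of eight in ten; this step belongs to those counted and lies within that span. Should a further step of the class come up, add 1.1 kcal/mol to the value in the gas phase, and the result estimates that step's barrier in the conductor-like model of toluene, in most cases within 0.7 kcal/mol, the farthest that the span runs from its median; what the margin covers is the shift's spread among the counted steps, not a model's error; more than half of the median shift is margin here (0.7 kcal/mol of 1.1 kcal/mol): the direction carries to a further step, the size much less so. For the step at hand, 19.4 kcal/mol plus 1.1 kcal/mol gives 20.5 kcal/mol; the barrier computed in the conductor-like model of toluene is 20.2 kcal/mol, so that 0.3 kcal/mol lies between the two, inside the margin; the barrier in the gas phase, left as it is, lies 0.8 kcal/mol from the value computed in the conductor-like model of toluene.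

How often such an estimate holds was counted on some computed cases of the class; for further cases it may hold less often.

On the same geometries the more reliable ωB97M-V/def2-TZVP gives this step a gas-phase barrier of 26.5 kcal/mol.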